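Which bonds have to be made and broken in `CC[C:6](C)=[N+:2]=[N-:1].O=C(C(F)(F)F)[CH:7]=[CH2:5]>>CC[C@:6]1(C)[N:2]=[N:1][C@H:7](C(=O)C(F)(F)F)[CH2:5]1`? You make two, C6-C5 and N1-C7, and they form in the same step. You break none outright: C6-N2 drops to a single bond, and C5-C7 drops to a single bond. What about N2-N1? It is drawn double on both sides of the arrow, so you leave it as drawn.

Now look at the partners. On the left stands `CC[C:6](C)=[N+:2]=[N-:1]`, a diazo compound: C6 carries an ethyl group and a methyl group, N2 bears the formal plus charge, and the terminal N1 bears the formal minus charge. Beside it stands `[CH2:5]=[CH:7]C(=O)C(F)(F)F`, an enone: its alkene runs from the methylene end C5 to C7, and C7 carries the carbonyl group with the trifluoromethyl group on it.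

Which end meets which? Read the labels: C6 is joined to C5 and N1 to C7, so the diazo carbon takes the methylene end, and the terminal nitrogen takes the carbon that bears the acyl group. What do you get? The product `CC[C@@:6]1(C)[CH2:5][C@@H:7](C(=O)C(F)(F)F)[N:1]=[N:2]1` has a ring of five atoms, running C6, N2, N1, C7, C5, and the double bond in that ring lies between N2 and N1. The formal charges of the diazo unit are gone. C6 now has four different neighbours: the ethyl group, the methyl group, N2 and C5. C7 has four as well: hydrogen, the acyl group, N1 and C5. That gives you two stereocentres.

Does anything leave or move? No: every atom of both partners stays in the product, C5 keeps its two hydrogens, and C7 keeps its one. The carbonyl group stays as drawn too. At the saddle point the reacting atoms C6, N2, N1, C7 and C5 form a ring of five atoms, and the carbonyl group is s-cis to the reacting C5-C7 double bond.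

Energies are electronic, at B3LYP-D3(BJ)/def2-SVP; the barrier is counted from the complex of the two partners; each number in a solvent rests on single points at the gas-phase geometries and is set against the gas phase; 0.5 kcal/mol or less counts as about the same. The calculation finds a barrier of 4.5 kcal/mol in the gas phase for this step. Acetonitrile lowers the barrier by 2.1 kcal/mol in the conductor-like model and lowers it by 1.8 kcal/mol in SMD. Toluene lowers the barrier by 1.1 kcal/mol in the conductor-like model and lowers it by 0.6 kcal/mol in SMD. Acetonitrile leaves the barrier 1.0 kcal/mol below where toluene leaves it, both in the conductor-like model. By charge is meant the IAO charge. The labelled atoms are C6, N2 and N1 of the diazo unit and C7 and C5 of the alkene: at them C6-C5 and N1-C7 form, C6-N2 and C5-C7 each drop to a single bond, and N2-N1 is drawn double on both sides. Signs aside, the labelled atoms bear about as much charge at the transition state as at the reactant end of the path. Take 100 steps computed alike whose labelled atoms bear about as much charge, signs aside, at the transition state: acetonitrile in the conductor-like model lowers the barrier in 51 of them, leaves it about the same in 33 and raises it in 16; this step is among the 51 with the lower barrier; in SMD acetonitrile lowers this step's barrier.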